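How high is the barrier of the step `N#CC[C:6](CC#N)([SiH3:7])[C:8]#[N:4]>>N#CC[C:6](CC#N)=[C:8]=[N:4][SiH3:7]`, and how far does that number differ from level to level?

Si7-N4 has to form and Si7-C6 has to break. Silicon starts on C6, a carbon that also bears two methylene arms, each ending in a cyano group, and a third cyano group directly, whose carbon is C8 and whose nitrogen is N4. The silyl group leaves C6 and ends on N4, across C8. C6-C8 rises to a double bond as drawn, and C8-N4 is drawn triple on the left and double on the right, so the product shows the chain C6, C8, N4 joined by two double bonds. The two methylene arms and their cyano groups are drawn alike on both sides. The step drawn here, read from left to right, is a 1,3 shift of silicon from carbon to nitrogen in alpha-silyl nitriles.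

The saddle point between these two structures and the minima on both sides were optimised at B3LYP-D3(BJ)/def2-SVP. Every other level here is a single point on those geometries. Three questions are open. How high is the barrier at the level of the geometries? What does each other level give for this one saddle point? What does each give for the energy between reactant and product, and which way does each shift run? Unless something else is named, an energy here is an electronic energy at B3LYP-D3(BJ)/def2-SVP in the gas phase and a barrier is counted from the reactant at its lowest located minimum.

The calculation gives this saddle point a barrier that comes to 50.4 kcal/mol in electronic energy above the reactant at its lowest located minimum at B3LYP-D3(BJ)/def2-SVP in the gas phase. The single points start with a barrier that comes to 49.5 kcal/mol in electronic energy above the reactant at its lowest located minimum at B3LYP/def2-SVP//B3LYP-D3(BJ)/def2-SVP in the gas phase. The next one brings a barrier that comes to 50.2 kcal/mol in electronic energy above the reactant at its lowest located minimum at M06-2X/6-31G(d)//B3LYP-D3(BJ)/def2-SVP in the gas phase. Its partner with the second basis set has a barrier that comes to 50.6 kcal/mol in electronic energy above the reactant at its lowest located minimum at M06-2X/6-311+G(d,p)//B3LYP-D3(BJ)/def2-SVP in the gas phase. The last single point has a barrier that comes to 48.9 kcal/mol in electronic energy above the reactant at its lowest located minimum at ωB97X-D/def2-TZVP//B3LYP-D3(BJ)/def2-SVP in the gas phase.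

Now the product, set against the reactant. The level of the geometries has a reaction energy of 2.5 kcal/mol in electronic energy between the reactant and the product, each at its lowest located minimum at B3LYP-D3(BJ)/def2-SVP in the gas phase. The single points, taken in the same order, begin with a reaction energy of -1.7 kcal/mol in electronic energy between the reactant and the product, each at its lowest located minimum at B3LYP/def2-SVP//B3LYP-D3(BJ)/def2-SVP in the gas phase. Next comes a reaction energy of 7.0 kcal/mol in electronic energy between the reactant and the product, each at its lowest located minimum at M06-2X/6-31G(d)//B3LYP-D3(BJ)/def2-SVP in the gas phase. The second basis set has a reaction energy of 6.7 kcal/mol in electronic energy between the reactant and the product, each at its lowest located minimum at M06-2X/6-311+G(d,p)//B3LYP-D3(BJ)/def2-SVP in the gas phase. The series closes with a reaction energy of 2.9 kcal/mol in electronic energy between the reactant and the product, each at its lowest located minimum at ωB97X-D/def2-TZVP//B3LYP-D3(BJ)/def2-SVP in the gas phase.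

That leaves the shifts of the barrier. Beginning with the dispersion term, at B3LYP-D3(BJ)/def2-SVP, in electronic energy, the D3(BJ) dispersion term moves the barrier, counted from the reactant at its lowest located minimum, by 0.9 kcal/mol: the two values count as about the same. Taking the two basis sets in turn, set against B3LYP-D3(BJ)/def2-SVP, M06-2X/6-31G(d)//B3LYP-D3(BJ)/def2-SVP moves the barrier, counted from the reactant at its lowest located minimum, by 0.2 kcal/mol: the two values count as about the same; both barriers are in electronic energy in the gas phase. With the second basis set, set against B3LYP-D3(BJ)/def2-SVP, M06-2X/6-311+G(d,p)//B3LYP-D3(BJ)/def2-SVP moves the barrier, counted from the reactant at its lowest located minimum, by 0.2 kcal/mol: the two values count as about the same; both barriers are in electronic energy in the gas phase. Lastly, set against B3LYP-D3(BJ)/def2-SVP, ωB97X-D/def2-TZVP//B3LYP-D3(BJ)/def2-SVP lowers the barrier, counted from the reactant at its lowest located minimum, by 1.5 kcal/mol; both barriers are in electronic energy in the gas phase.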